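The forecaster had the drawing of the step and nothing that came from the calculation. The drawing was this: `Clc1ccc([N:8]=[N+:2]=[N-:6])cc1.CC(=O)O[CH:7]=[CH2:1]>>CC(=O)O[C@@H:7]1[N:6]=[N:2][N:8](c2ccc(Cl)cc2)[CH2:1]1`. It also had the bonds that change, the level and the medium, and it had no energy, length or charge to lean on. The step drawn here, read from left to right, is a 1,3-dipolar cycloaddition of an azide to an alkene. Partner A is `[N-:6]=[N+:2]=[N:8]c1ccc(Cl)cc1`, which bears N2, N6 and N8, and partner B is `[CH2:1]=[CH:7]OC(C)=O`, which bears C1 and C7.

The drawing settles what must happen at the atoms. N8 carries the chlorophenyl ring and stands at one end of the azide chain, with N2 in the middle and N6 at the other end. C7 carries the oxygen of the acetate group, and C1 is the methylene end of the alkene. Two bonds form, N8-C1 and N6-C7, and these close a ring of five atoms in the product. C1-C7 drops to a single bond, N8-N2 drops to a single bond, and N6-N2 stands as the double bond of the ring.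

Which new bond should be the tighter one at the saddle point? The forecaster reasoned that the oxygen on C7 would push electron density onto C1. That should make C1 the nucleophilic end of the alkene and leave the positive character on C7. The forecaster mistook N8 for the electrophilic end, which in an azide is the terminal nitrogen, here N6. On that mistaken premise, the para chlorine should sharpen that character at N8. The forecaster therefore expected the strongest overlap between C1 and N8. N8-C1 should then be well advanced at the transition state, and N6-C7 should lag behind it as a considerably longer contact.

How high should the climb be? The forecaster reasoned that the azide would have to bend and the alkene to pyramidalize. The forecaster expected the two partners to be reasonably matched, which should trim the cost somewhat. From these two thoughts the forecaster inferred one figure for the barrier, counted from the complex of the two partners.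

And where on the path should the saddle point lie? The forecaster pictured forming bonds still long and a ring only partly built beside pi systems already disturbed. The forecaster concluded that the transition state should sit midway along the path.

Now for the optimised structure. How long are the two new bonds at the saddle point? The first contact to look at is N8-C1 at 2.12 Å at the transition state. The forecast of 2.15 Å for N8-C1 came out 0.03 Å too long, which counts as a hit. The second contact is N6-C7 at 2.13 Å. The forecast of 2.45 Å for N6-C7 came out 0.32 Å too long. N8-C1 at the transition state, 2.12 Å, and N6-C7, 2.13 Å, are about the same. The finished ring has N8-C1 at 1.46 Å at the product end of the path and N6-C7 at 1.48 Å.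

How much of each bond exists at the saddle point, and what sort of path leads there? Bond orders are Wiberg bond orders in the IAO basis and charges are IAO charges, at B3LYP-D3(BJ)/def2-SVP. The path runs in one stage, and along the path N6-C7 and N8-C1 change together. The two new bonds carry an N8-C1 bond order of 0.34 at the transition state and an N6-C7 bond order of 0.36. The bonds that the partners brought with them stand at an N8-N2 bond order of 1.39, a C1-C7 bond order of 1.52 and an N6-N2 bond order of 2.09. N8-C1 stands at 35% of its change in bond order, and N6-C7 stands at 36% of its change in bond order. The two forming bonds have made 36% of their change in bond order on average. The blind forecast that the transition state would be central does not hold: the transition state is early.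

What passes between the two partners on the way? Their frontier orbitals stand apart by a gap of 5.7 eV from the HOMO of partner B to the LUMO of partner A at B3LYP-D3(BJ)/def2-SVP and by a gap of 5.9 eV from the HOMO of partner A to the LUMO of partner B at B3LYP-D3(BJ)/def2-SVP. At the saddle point, partner B has given up 0.04 e of charge at the transition state, and partner A has taken up 0.04 e of charge at the transition state.

What does the saddle point cost? Here the level is ωB97M-V/def2-TZVP//B3LYP-D3(BJ)/def2-SVP in the gas phase, energies are told in electronic energy and a barrier is measured from the complex of the two partners, save where something else is named. On the cost of reshaping the partners, the electronic distortion energy of partner B at B3LYP-D3(BJ)/def2-SVP in the gas phase, 11.0 kcal/mol, is smaller than that of partner A, 22.4 kcal/mol. Against that stands an electronic interaction energy of -18.1 kcal/mol between the two distorted partners at the transition state at B3LYP-D3(BJ)/def2-SVP in the gas phase. The 22.4 kcal/mol of electronic energy to distort partner A, the 11.0 kcal/mol of electronic energy to distort partner B and the electronic interaction energy of -18.1 kcal/mol between them add up to the barrier of 15.3 kcal/mol in electronic energy above the separated molecules at B3LYP-D3(BJ)/def2-SVP in the gas phase. Over the full path there is a reaction energy of -27.9 kcal/mol in electronic energy between the minima at the two ends of the path at ωB97M-V/def2-TZVP//B3LYP-D3(BJ)/def2-SVP in the gas phase. The climb itself comes out as a barrier that comes to 23.9 kcal/mol in electronic energy above the complex of the two partners at ωB97M-V/def2-TZVP//B3LYP-D3(BJ)/def2-SVP in the gas phase. The blind forecast of 19.0 kcal/mol for the barrier in electronic energy above the complex of the two partners at ωB97M-V/def2-TZVP//B3LYP-D3(BJ)/def2-SVP in the gas phase came out 4.9 kcal/mol too low.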